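Which bonds have to be made and broken, atom label by atom label, in `C=CC[N+:8](=[CH2:6])[O-:9].C1CC1[CH:7]=[CH2:5]>>C=CC[N:8]1[CH2:6][C@H:7](C2CC2)[CH2:5][O:9]1`?

As drawn, from left to right, this step is a 1,3-dipolar cycloaddition of a nitrone to an alkene.

The new bonds are C6-C7 and O9-C5. C6-N8 drops to a single bond, and C7-C5 drops to a single bond.

What are the two molecules on the left? `C=CC[N+:8](=[CH2:6])[O-:9]` is the nitrone: N8 carries a formal positive charge and an allyl group, O9 carries a formal negative charge, and C6 is a methylene end doubly bonded to N8. `[CH2:5]=[CH:7]C1CC1` is the alkene: C5 is its methylene end, and C7 carries one hydrogen and a cyclopropyl group.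

What stands on the right? `C=CC[N:8]1[CH2:6][C@H:7](C2CC2)[CH2:5][O:9]1` is one molecule with no formal charges, and it holds a ring of five atoms. The ring runs from N8 through C6, C7 and C5 to O9, and O9 is bonded back to N8.

What sits at the reacting atoms in the product? C7 is a stereocentre, drawn with one defined configuration, and its ring neighbours are C6 and C5. N8 has three single bonds, and O9 has two.

Each reaction energy is taken between the separate, relaxed molecules of the two sides; both levels are run on one set of geometries, from B3LYP-D3(BJ)/def2-SVP; electronic energies in the gas phase are used throughout. The reaction energy of this step is -22.4 kcal/mol at B3LYP/def2-SVP, -29.3 kcal/mol at B3LYP-D3(BJ)/def2-SVP: a shift of -6.9 kcal/mol. Over 482 counted steps of this class, the median shift is -7.4 kcal/mol and eight of ten fall between -9.0 kcal/mol and -6.1 kcal/mol; this step is among those counted and lies inside that span. As to a further step of the class, the estimate of the reaction energy at B3LYP-D3(BJ)/def2-SVP is the value at B3LYP/def2-SVP less 7.4 kcal/mol, with a margin of 1.6 kcal/mol (how far the span above reaches from its median); it is the shift's spread that the margin measures: how near either level comes to the true value is another matter. On this step: -22.4 kcal/mol less 7.4 kcal/mol gives -29.8 kcal/mol, where B3LYP-D3(BJ)/def2-SVP gives -29.3 kcal/mol; the difference, 0.5 kcal/mol, is inside the margin.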